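`C[N:1]=[N+:3]=[N-:8].c1cc(C[C:6]#[CH:4])co1>>C[n:1]1[n:3][n:8][cH:4][c:6]1Cc1ccoc1`

`COC[N:1]=[N+:3]=[N-:8].c1cc(C[C:6]#[CH:4])co1>>COC[n:1]1[n:3][n:8][cH:4][c:6]1Cc1ccoc1`

Read from left to right, both reactions drawn here are of one class: each is a 1,3-dipolar cycloaddition of an azide to an alkyne.

The alkyne is the same in the methyl member and in the methoxymethyl member: a furan ring joined through one methylene carbon to C6, with C4 as the end carbon of the alkyne, carrying a hydrogen. The azide chain is also the same, three nitrogens in a row, N1, N3 and N8, drawn with a formal positive charge on N3 and a formal negative charge on N8. In both reactions two new bonds form, N1-C6 and N8-C4, and no bond breaks as drawn. The one thing changed is the group on N1. In the methyl member that group is a single methyl carbon; in the methoxymethyl member it is a methylene carbon carrying a methoxy group through its oxygen. In each case the changed group sits directly on N1, an atom that gains a bond. The furan ring and its methylene link sit on C6, the partner of N1 in the new bond. Each product is a triazole, a ring of five atoms made up of N1, N3, N8, C4 and C6. The group from the azide stays on N1, the furan-bearing methylene stays on the neighbouring C6, and C4 keeps its hydrogen.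

The barriers are given in electronic energy, in the gas phase; both levels use one set of geometries, optimised at B3LYP-D3(BJ)/def2-SVP; two barriers that lie 1.0 kcal/mol or less apart count as too close to call; the zero of both barriers is the separated molecules.

At B3LYP-D3(BJ)/def2-SVP the calculation gives 12.6 kcal/mol for the methyl member and 11.5 kcal/mol for the methoxymethyl member, a gap of 1.1 kcal/mol with the methoxymethyl member as the lower.

At ωB97M-V/def2-TZVP one finds a barrier of 18.7 kcal/mol for the methyl member and of 17.9 kcal/mol for the methoxymethyl member: 0.8 kcal/mol apart, and so too close to call.

The change from B3LYP-D3(BJ)/def2-SVP to ωB97M-V/def2-TZVP moves the methyl member's barrier by +6.1 kcal/mol and the methoxymethyl member's by +6.4 kcal/mol; the gap between the two, counted as the methoxymethyl member's barrier less the methyl member's, changes from -1.1 kcal/mol to -0.8 kcal/mol, by 0.3 kcal/mol.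

For the 420 pairs counted in this class, which 327 reactions make up, 6.0 kcal/mol is the median size of a barrier's move and 0.4 kcal/mol that of a gap's; eight of ten gaps move by 0.7 kcal/mol or less; of the 226 pairs whose gap is called at B3LYP-D3(BJ)/def2-SVP, the order at ωB97M-V/def2-TZVP is the same in 192, the reverse in 1 and too close to call in 33; this pair is among those counted.

With a further pair of the class in view, the gap at B3LYP-D3(BJ)/def2-SVP stands for the gap at ωB97M-V/def2-TZVP, give or take 0.7 kcal/mol in eight cases of ten; a single barrier is another matter: its median move, 6.0 kcal/mol, is at least twice the gap's, 0.4 kcal/mol; how true either level is lies outside these numbers.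

This pair's gap moves by 0.3 kcal/mol, within the allowance of 0.7 kcal/mol; the order of the two is called at B3LYP-D3(BJ)/def2-SVP and too close to call at ωB97M-V/def2-TZVP.

How often such an estimate holds was counted on some computed cases of the class; for further cases it may hold less often.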